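`O=[C:4]=[CH:7]Cl.O=[C:3]=[CH:5]C(F)(F)F`

The bonds to be made and broken are read from the labelled atoms C3, C4, C5 and C7 in `O=[C:4]=[CH:7]Cl.O=[C:3]=[CH:5]C(F)(F)F>>O=[C:4]1[C@@H:7](Cl)[C:3](=O)[C@H:5]1C(F)(F)F`. As drawn, from left to right, this step is a [2+2] cycloaddition of two ketenes to a cyclobutane-1,3-dione.

The left-hand molecule, `O=[C:4]=[CH:7]Cl`, is chloroketene. Its C4 is the central carbon of a cumulated chain: it carries a double bond to oxygen on one side and a double bond to C7 on the other, and it bears no hydrogen. C7 is the terminal carbon of that chain and bears one hydrogen and one chlorine atom. The second molecule, `O=[C:3]=[CH:5]C(F)(F)F`, is trifluoromethylketene. C3 is its central carbon, doubly bonded to oxygen and to C5, and the terminal carbon C5 bears one hydrogen and the trifluoromethyl group. The reacting atoms are two central carbons, C4 and C3, and two terminal carbons, C7 and C5.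

Each new bond joins a terminal carbon of one molecule to the central carbon of the other. C7-C3 forms between the chlorine-bearing carbon and the central carbon of trifluoromethylketene. C4-C5 forms between the central carbon of chloroketene and the carbon that bears the trifluoromethyl group. In the same step, C7-C4 drops to a single bond and C5-C3 drops to a single bond, each remaining as a link between its two atoms. The carbon-oxygen double bonds at C4 and C3 stand in the reactants and in the product alike.

New in the product is a four-membered ring, with C4, C7, C3 and C5 in that order around it and the carbonyl carbons C4 and C3 opposite one another. C7 now bears chlorine and hydrogen, C5 bears hydrogen and the trifluoromethyl group, and each is bonded to both carbonyl carbons.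

B3LYP-D3(BJ)/def2-SVP, gas phase, for energies, geometries and harmonic frequencies alike; in this class two molecules meet at the saddle point, and both barriers count from the separated molecules. Added here is the change in zero-point energy, the energy that a molecule's vibrations keep even at absolute zero. The barrier goes from 12.8 kcal/mol in electronic energy to 13.9 kcal/mol with zero-point energy: by +1.1 kcal/mol. 99 reactions counted for the class: a median correction of +1.2 kcal/mol, four in five between +0.7 kcal/mol and +1.7 kcal/mol. Adding 1.2 kcal/mol to the electronic barrier of each of these reactions gave the one with zero-point energy to within 0.5 kcal/mol in at least four cases in five: the margin to keep. This reaction's own sum, 14.0 kcal/mol, misses the computed 13.9 kcal/mol by 0.1 kcal/mol: inside the margin.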